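The step to examine is `COC(=O)C[C:2]#[N+:5][S-:1].FC(F)[C:3]#[CH:9]>>COC(=O)C[c:2]1[n:5][s:1][c:3](C(F)F)[cH:9]1`. On the left, C2 carries a methylene group that leads to the methyl ester, and N5 stands between C2 and S1, the end atom of the chain. In the alkyne, C3 carries the difluoromethyl group and C9 carries a hydrogen. On the right, C2, N5, S1, C3 and C9 make up a five-membered ring, with the ester side chain on C2 and the difluoromethyl group on C3, next to S1. Two bonds form: C2-C9 and S1-C3. As drawn, from left to right, this step is a 1,3-dipolar cycloaddition of a nitrile sulfide to an alkyne.

A sceptic asks what stands behind a barrier before accepting it. Where do the structures come from? The saddle point and the minima on both sides were optimised at B3LYP-D3(BJ)/def2-SVP, and every other level here is a single point on those structures. Energies are given in electronic energy at B3LYP-D3(BJ)/def2-SVP in the gas phase, unless something else is named, and a barrier is counted from the separated molecules.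

How high is the saddle point at the level that located it? The calculation arrives at a barrier of 2.5 kcal/mol in electronic energy above the separated molecules at B3LYP-D3(BJ)/def2-SVP in the gas phase. And what separates the two sides of the step? Here the answer is a -87.2 kcal/mol reaction energy in electronic energy between the separate, relaxed molecules of the two sides at B3LYP-D3(BJ)/def2-SVP in the gas phase.

Neither number can yet be judged, since each belongs to one level. What do the other levels give on these structures, and how large is each shift?

The next level keeps the basis set of the geometry's level under a different functional, and its single point comes to a barrier of 2.3 kcal/mol in electronic energy above the separated molecules at PBE0-D3(BJ)/def2-SVP//B3LYP-D3(BJ)/def2-SVP in the gas phase. How large is the shift? Set against B3LYP-D3(BJ)/def2-SVP, PBE0-D3(BJ)/def2-SVP//B3LYP-D3(BJ)/def2-SVP moves the barrier, counted from the separated molecules, by 0.1 kcal/mol, which counts as about the same, both in electronic energy in the gas phase. What about the two sides of the step? Between them lies a -97.6 kcal/mol reaction energy in electronic energy between the separate, relaxed molecules of the two sides at PBE0-D3(BJ)/def2-SVP//B3LYP-D3(BJ)/def2-SVP in the gas phase.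

The remaining level differs from the geometry's level in both functional and basis set, and for the two sides of the step it arrives at a -85.4 kcal/mol reaction energy in electronic energy between the separate, relaxed molecules of the two sides at M06-2X/6-311+G(d,p)//B3LYP-D3(BJ)/def2-SVP in the gas phase. And of the saddle point? This single point yields a barrier of 7.6 kcal/mol in electronic energy above the separated molecules at M06-2X/6-311+G(d,p)//B3LYP-D3(BJ)/def2-SVP in the gas phase. What is the shift this time? Set against B3LYP-D3(BJ)/def2-SVP, M06-2X/6-311+G(d,p)//B3LYP-D3(BJ)/def2-SVP raises the barrier, counted from the separated molecules, by 5.1 kcal/mol, both in electronic energy in the gas phase.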